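In `CC(=O)[CH:8]=[N+:2]=[N-:1].CCC[C:7](C)=[CH2:4]>>CCC[C@@:7]1(C)[C@H:8](C(C)=O)[N:2]=[N:1][CH2:4]1`, C8 of the diazo compound carries one hydrogen and an acetyl group. It is bonded to N2, which is bonded in turn to the terminal N1; N2 bears the formal positive charge and N1 the formal negative one. In the alkene, C7 carries a methyl group and a propyl chain and holds no hydrogen, while C4 is a methylene end. On the product side, C8 is bonded to C7 and N1 to C4, so a five-membered ring closes through C7, C8, N2, N1 and C4. The acetyl group stays on C8, and the methyl group and propyl chain stay on C7. Two new bonds form, C8-C7 and N1-C4, and both C8-N2 and C7-C4 drop to a single bond.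

As drawn, from left to right, this step is a 1,3-dipolar cycloaddition of a diazo compound to an alkene.

The optimised saddle point has the reacting atoms in a ring of five atoms, with the carbonyl group on C8 s-trans. That structure and the minima on both sides were optimised at B3LYP-D3(BJ)/def2-SVP, and each other level here is a single point on those geometries. How high is the barrier at the level of the optimisation? What value does each other level assign to this saddle point? And how far does each value stand from the first?

For the discussion that follows, unless the sentence names something else, read every energy as electronic energy at B3LYP-D3(BJ)/def2-SVP in the gas phase and every barrier as measured from the separated molecules. The calculation finds a barrier that comes to 17.3 kcal/mol above the separated molecules, in electronic energy at B3LYP-D3(BJ)/def2-SVP in the gas phase.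

Two further levels differ from the level of the optimisation in their basis set. The first of these yields a barrier that comes to 15.8 kcal/mol above the separated molecules, in electronic energy at B3LYP-D3(BJ)/6-31G(d)//B3LYP-D3(BJ)/def2-SVP in the gas phase. The second yields a barrier that comes to 20.7 kcal/mol above the separated molecules, in electronic energy at B3LYP-D3(BJ)/def2-TZVP//B3LYP-D3(BJ)/def2-SVP in the gas phase. One remaining level differs in both functional and basis set, and it assigns a barrier that comes to 21.4 kcal/mol above the separated molecules, in electronic energy at ωB97X-D/6-311+G(d,p)//B3LYP-D3(BJ)/def2-SVP in the gas phase.

What of the far end of the step, the product `CCC[C@]1(C)CN=N[C@H]1C(C)=O`? Here the optimisation level returns a reaction energy that comes to -23.8 kcal/mol between the separate, relaxed molecules of the two sides, in electronic energy at B3LYP-D3(BJ)/def2-SVP in the gas phase. In the same order of levels, the next entry is a reaction energy that comes to -26.3 kcal/mol between the separate, relaxed molecules of the two sides, in electronic energy at B3LYP-D3(BJ)/6-31G(d)//B3LYP-D3(BJ)/def2-SVP in the gas phase. Then comes a reaction energy that comes to -17.8 kcal/mol between the separate, relaxed molecules of the two sides, in electronic energy at B3LYP-D3(BJ)/def2-TZVP//B3LYP-D3(BJ)/def2-SVP in the gas phase. The remaining level gives a reaction energy that comes to -29.9 kcal/mol between the separate, relaxed molecules of the two sides, in electronic energy at ωB97X-D/6-311+G(d,p)//B3LYP-D3(BJ)/def2-SVP in the gas phase.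

Back at the saddle point, the open question is the size and direction of each shift in the barrier. For the first of the other basis sets, with B3LYP-D3(BJ)/def2-SVP as the reference, B3LYP-D3(BJ)/6-31G(d)//B3LYP-D3(BJ)/def2-SVP gives a barrier, counted from the separated molecules, that is 1.5 kcal/mol lower, in electronic energy in the gas phase. For the second, with B3LYP-D3(BJ)/def2-SVP as the reference, B3LYP-D3(BJ)/def2-TZVP//B3LYP-D3(BJ)/def2-SVP gives a barrier, counted from the separated molecules, that is 3.4 kcal/mol higher, in electronic energy in the gas phase. For the level that differs in both functional and basis set, with B3LYP-D3(BJ)/def2-SVP as the reference, ωB97X-D/6-311+G(d,p)//B3LYP-D3(BJ)/def2-SVP gives a barrier, counted from the separated molecules, that is 4.1 kcal/mol higher, in electronic energy in the gas phase.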